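`C1CC1[C:6]([CH:2]=[CH2:9])=[CH2:3].C/[CH:8]=[CH:7]/[N+](=O)[O-]`

What has to be made here? Two new bonds, C9-C8 and C3-C7, in this step: `C1CC1[C:6]([CH:2]=[CH2:9])=[CH2:3].C/[CH:8]=[CH:7]/[N+](=O)[O-]>>C[C@@H:8]1[CH2:9][CH:2]=[C:6](C2CC2)[CH2:3][C@H:7]1[N+](=O)[O-]`. What has to be broken? No pair of bonded atoms comes apart in the drawing; the changes lie in the double bonds. C8-C7 drops to a single bond, C9-C2 drops to a single bond and C6-C3 drops to a single bond, while C2-C6 rises to a double bond. C9 and C3 are the two methylene ends of the diene `[CH2:9]=[CH:2][C:6](=[CH2:3])C1CC1`, and C6 carries the cyclopropyl group. In `C/[CH:8]=[CH:7]/[N+](=O)[O-]`, C8 carries a methyl group and C7 the nitro group. So C9 meets the carbon with the methyl group, and C3 meets the carbon with the nitro group.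

As drawn, from left to right, this step is a Diels-Alder reaction.

What does anyone need to know before trusting a barrier for this step? To begin with, the structures beneath it. The saddle point and the minima on both sides were optimised at B3LYP-D3(BJ)/def2-SVP, and at that saddle point the reacting atoms form a ring of six atoms, in the endo arrangement. Every other level here is a single point on those same structures.

Three questions stay open. What does moving to another level do to the barrier? How high is the barrier at each level? And what energy lies between the two sides at each level?

Unless something else is named, barriers are counted from the separated molecules and given in electronic energy, in the gas phase, at B3LYP-D3(BJ)/def2-SVP.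

Take the shifts one at a time, and start with the level that has a functional of its own in this set. Set against B3LYP-D3(BJ)/def2-SVP, ωB97M-V/def2-TZVP//B3LYP-D3(BJ)/def2-SVP raises the barrier, counted from the separated molecules, by 8.2 kcal/mol; both barriers are in electronic energy in the gas phase. Two levels remain, sharing a functional and differing in basis set. What does each of them do? For the first of the pair, set against B3LYP-D3(BJ)/def2-SVP, ωB97X-D/6-311+G(d,p)//B3LYP-D3(BJ)/def2-SVP raises the barrier, counted from the separated molecules, by 7.6 kcal/mol; both barriers are in electronic energy in the gas phase. For the second, set against B3LYP-D3(BJ)/def2-SVP, ωB97X-D/def2-TZVP//B3LYP-D3(BJ)/def2-SVP raises the barrier, counted from the separated molecules, by 9.7 kcal/mol; both barriers are in electronic energy in the gas phase.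

Those are differences. What are the barriers themselves, level by level? Keeping the structures of the saddle point and of the minima on both sides as B3LYP-D3(BJ)/def2-SVP gave them, the barrier in electronic energy above the separated molecules in the gas phase is 8.4 kcal/mol at B3LYP-D3(BJ)/def2-SVP, 16.6 kcal/mol at ωB97M-V/def2-TZVP, 16.0 kcal/mol at ωB97X-D/6-311+G(d,p) and 18.1 kcal/mol at ωB97X-D/def2-TZVP.

There remains the other end of the step, the energy between the separate molecules and the product, asked in the same order of levels. The calculation arrives at a reaction energy of -49.0 kcal/mol at B3LYP-D3(BJ)/def2-SVP in the gas phase, in electronic energy, between the separate, relaxed molecules of the two sides. Next stands a reaction energy of -50.0 kcal/mol at ωB97M-V/def2-TZVP//B3LYP-D3(BJ)/def2-SVP in the gas phase, in electronic energy, between the separate, relaxed molecules of the two sides. Then comes a reaction energy of -51.6 kcal/mol at ωB97X-D/6-311+G(d,p)//B3LYP-D3(BJ)/def2-SVP in the gas phase, in electronic energy, between the separate, relaxed molecules of the two sides. The set closes with a reaction energy of -49.4 kcal/mol at ωB97X-D/def2-TZVP//B3LYP-D3(BJ)/def2-SVP in the gas phase, in electronic energy, between the separate, relaxed molecules of the two sides.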